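Student: What happens when these two molecules meet, and how high is the climb to the ring?

Tutor: Let us begin with what the drawing tells us, and take it slowly. The reaction is `CC(=O)/[CH:9]=[N+:3](\C)[CH2-:1].C/[CH:2]=[CH:7]/CO>>CC(=O)[C@@H:9]1[N:3](C)[CH2:1][C@H:2](C)[C@H:7]1CO`. Look at the left partner, `CC(=O)/[CH:9]=[N+:3](\C)[CH2-:1]`. C9 carries a hydrogen and a carbonyl group that ends in a methyl group, and it is joined by a double bond to N3. N3 bears a methyl group and a formal positive charge. Its other carbon neighbour is C1, a methylene end with a formal negative charge. So C9 and C1 are the two ends of a chain of three atoms, with N3 in the middle. Now the other partner, `C/[CH:2]=[CH:7]/CO`. C2 carries a methyl group, C7 carries a hydroxymethyl group, and the two carbons are joined by a double bond.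

Compare this with the right-hand side, `CC(=O)[C@@H:9]1[N:3](C)[CH2:1][C@H:2](C)[C@H:7]1CO`. C9-C7 forms, C1-C2 forms, and C7-C2 and C9-N3 each drop to a single bond. The product as drawn holds a five-membered ring with one nitrogen in it. The carbonyl group stays on C9, the methyl group on C2 and the hydroxymethyl group on C7.

As drawn, from left to right, this step is a 1,3-dipolar cycloaddition of an azomethine ylide to an alkene. The path runs in one stage. In the calculation, the transition state is endo, with the methyl group on the alkene as the reference group, and has the carbonyl group on C9 s-cis to the C9-N3 double bond.

Two conventions will help you read the numbers. Take them this way: unless the sentence names something else, read every energy as electronic energy at B3LYP-D3(BJ)/def2-SVP in the gas phase and every barrier as measured from the complex of the two partners. Likewise, by bond order is meant the Wiberg bond order in the IAO basis, by charge the IAO charge.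

Now follow the atoms that have to meet: C9 with C7, and C1 with C2. 26% into the stretch of the path in which the bonds change, the electronic energy at B3LYP-D3(BJ)/def2-SVP in the gas phase stands at 7.8 kcal/mol above the complex of the two partners; C9-C7 is 2.64 Å long (bond order 0.16), C1-C2 is 2.34 Å long (0.24).

Where does the transition state lie? The transition state is reached at 36% of the stretch of the path in which the bonds change.

How far have the bond changes come at that point? Judged by how far the bond changes have come at the transition state, 30% on average (under 40% early, over 60% late), the transition state is early; the per cent of the stretch says where it lies on the way, which is another measure.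

How high does the transition state stand? The calculation gives an 8.7 kcal/mol barrier in electronic energy above the complex of the two partners at B3LYP-D3(BJ)/def2-SVP in the gas phase. Beside that value stands an 11.2 kcal/mol barrier in electronic energy above the complex of the two partners at ωB97M-V/def2-TZVP//B3LYP-D3(BJ)/def2-SVP in the gas phase.

On the other side of the transition state, the atoms to look at are again C9, C7, C1 and C2. 76% into the stretch of the path in which the bonds change, the electronic energy at B3LYP-D3(BJ)/def2-SVP in the gas phase stands at 12.6 kcal/mol below the complex of the two partners; C9-C7 is 2.11 Å long (bond order 0.67), C1-C2 is 1.61 Å long (0.92).

The path goes on beyond the point at 76% of that stretch: the energy there is still 30.8 kcal/mol above the minimum at the product end of the path. The calculation finds a reaction energy that comes to -43.4 kcal/mol in electronic energy between the minima at the two ends of the path at B3LYP-D3(BJ)/def2-SVP in the gas phase. B3LYP-D3(BJ)/def2-SVP puts this step's reaction energy too high: on the same geometries ωB97M-V/def2-TZVP gives -53.2 kcal/mol.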